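In the reaction `C/[N+:1]([O-:7])=[CH:6]/c1ccc(Cl)cc1.c1coc([C:4]#[CH:5])n1>>C[N:1]1[O:7][CH:5]=[C:4](c2ncco2)[C@H:6]1c1ccc(Cl)cc1`, the bonds C6-C4 and O7-C5 have to be made, and no bond breaks outright. In the same step, C6-N1 drops to a single bond and C4-C5 drops to a double bond. As drawn, from left to right, this step is a 1,3-dipolar cycloaddition of a nitrone to an alkyne. The drawn product contains a new five-membered ring of N1, O7, C5, C4 and C6, with the oxazole ring on C4, the chlorophenyl group on C6 and the methyl group on N1. At the saddle point, the reacting atoms form a ring of five atoms. The saddle point and the minima on both sides were optimised at B3LYP-D3(BJ)/def2-SVP in the gas phase, and every other level below is a single point on those geometries. How high is the barrier to this ring closure, what energy separates the two sides, and by how much do these figures differ from level to level? Unless something else is named, barriers are counted from the separated molecules and given in electronic energy, in the gas phase, at B3LYP-D3(BJ)/def2-SVP. The step faces a barrier that comes to 4.8 kcal/mol in electronic energy above the separated molecules at B3LYP-D3(BJ)/def2-SVP in the gas phase. The ring closure comes with a reaction energy of -51.2 kcal/mol in electronic energy between the separate, relaxed molecules of the two sides at B3LYP-D3(BJ)/def2-SVP in the gas phase. One single point changes only the basis set. The calculation now assigns the step a barrier that comes to 4.2 kcal/mol in electronic energy above the separated molecules at B3LYP-D3(BJ)/6-31G(d)//B3LYP-D3(BJ)/def2-SVP in the gas phase. For the ring closure, there is a reaction energy of -52.7 kcal/mol in electronic energy between the separate, relaxed molecules of the two sides at B3LYP-D3(BJ)/6-31G(d)//B3LYP-D3(BJ)/def2-SVP in the gas phase. From B3LYP-D3(BJ)/def2-SVP to B3LYP-D3(BJ)/6-31G(d)//B3LYP-D3(BJ)/def2-SVP the barrier, counted from the separated molecules, moves by 0.6 kcal/mol: the two values count as about the same; both barriers are in electronic energy in the gas phase. Another single point keeps the basis set of the geometry's own level and changes the functional. Here the step meets a barrier that comes to 3.4 kcal/mol in electronic energy above the separated molecules at PBE0-D3(BJ)/def2-SVP//B3LYP-D3(BJ)/def2-SVP in the gas phase. The ring closure carries a reaction energy of -59.0 kcal/mol in electronic energy between the separate, relaxed molecules of the two sides at PBE0-D3(BJ)/def2-SVP//B3LYP-D3(BJ)/def2-SVP in the gas phase. From B3LYP-D3(BJ)/def2-SVP to PBE0-D3(BJ)/def2-SVP//B3LYP-D3(BJ)/def2-SVP the barrier, counted from the separated molecules, falls by 1.4 kcal/mol; both barriers are in electronic energy in the gas phase. The remaining single point differs from the geometry's own level in both functional and basis set. The step is assigned a barrier that comes to 9.1 kcal/mol in electronic energy above the separated molecules at ωB97M-V/def2-TZVP//B3LYP-D3(BJ)/def2-SVP in the gas phase. The ring closure is accompanied by a reaction energy of -53.5 kcal/mol in electronic energy between the separate, relaxed molecules of the two sides at ωB97M-V/def2-TZVP//B3LYP-D3(BJ)/def2-SVP in the gas phase. From B3LYP-D3(BJ)/def2-SVP to ωB97M-V/def2-TZVP//B3LYP-D3(BJ)/def2-SVP the barrier, counted from the separated molecules, rises by 4.3 kcal/mol; both barriers are in electronic energy in the gas phase.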